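In `C/[CH:7]=[C:1](\F)[CH+][CH:3]=[CH2:6]>>C[C@@H:7]1[CH2:6][CH+:3]C=[C:1]1F`, C7 carries a methyl group, and its double-bond partner C1 carries a fluorine atom. C6, at the other end of the chain, is a methylene end with no group on it, and its double-bond partner is C3. The drawn positive charge stands on the unlabelled carbon between C1 and C3.

What has to change in the bonds? C6-C7 forms, joining the two ends of the chain. C6-C3 drops to a single bond, C1-C7 drops to a single bond, and the bond between C1 and the unlabelled central carbon rises to a double bond. The drawn charge ends up on C3. The product is a five-membered ring.

As drawn, from left to right, this step is a 4 pi electrocyclic ring closure of a pentadienyl cation.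

How high is the barrier of this step? From which point is it counted, and what becomes of the number when the level of theory changes? These questions need a convention before they need a number: for everything below, unless something else is named, an energy here is an electronic energy at ωB97M-V/def2-TZVP on geometries from B3LYP-D3(BJ)/def2-SVP in the gas phase, and a barrier is counted from the reactant at its lowest located minimum.

So, how high? The calculation finds a barrier of 12.0 kcal/mol in electronic energy above the reactant at its lowest located minimum at ωB97M-V/def2-TZVP//B3LYP-D3(BJ)/def2-SVP in the gas phase.

From where else can the climb be counted? The minimum at the reactant end of the path is a starting point of its own. The same saddle point also carries a barrier of 3.7 kcal/mol in electronic energy above the minimum at the reactant end of the path at ωB97M-V/def2-TZVP//B3LYP-D3(BJ)/def2-SVP in the gas phase.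

What happens when the geometries stay as they are and the method of the energy changes? On the geometries optimised at B3LYP-D3(BJ)/def2-SVP, the saddle point's and those of the minima on both sides, the barrier in electronic energy above the reactant at its lowest located minimum in the gas phase comes to 14.9 kcal/mol at B3LYP-D3(BJ)/def2-SVP, 16.4 kcal/mol at B3LYP/6-31G(d), 14.8 kcal/mol at B3LYP-D3(BJ)/def2-TZVP and 12.0 kcal/mol at ωB97M-V/def2-TZVP.

How do two of these values stand against the value from the method that produced the geometries? In the first case, set against B3LYP-D3(BJ)/def2-SVP, B3LYP/6-31G(d)//B3LYP-D3(BJ)/def2-SVP raises the barrier, counted from the reactant at its lowest located minimum, by 1.5 kcal/mol, both in electronic energy in the gas phase. In the second case, set against B3LYP-D3(BJ)/def2-SVP, B3LYP-D3(BJ)/def2-TZVP//B3LYP-D3(BJ)/def2-SVP moves the barrier, counted from the reactant at its lowest located minimum, by 0.1 kcal/mol, which counts as about the same, both in electronic energy in the gas phase.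

Where does the step lead once the ring has closed? The path ends at the ring cation `C[C@@H]1C[CH+]C=C1F`. The step has a reaction energy in electronic energy between the minima at the two ends of the path at B3LYP-D3(BJ)/def2-SVP in the gas phase that comes to -24.5 kcal/mol. It also has a reaction energy in electronic energy between the minima at the two ends of the path at ωB97M-V/def2-TZVP//B3LYP-D3(BJ)/def2-SVP in the gas phase that comes to -30.5 kcal/mol.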